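The furan `CO[c:3]1o[cH:8][cH:4][cH:1]1` carries a methoxy group on C3, one of the two ring carbons bonded to the ring oxygen; the other such carbon, C8, bears a hydrogen, as do C4 and C1. The aldehyde `C1CC1[CH:2]=[O:9]` has its carbonyl carbon C2 bonded to a hydrogen and to a cyclopropyl ring, and O9 is its carbonyl oxygen. The step as drawn is `CO[c:3]1o[cH:8][cH:4][cH:1]1.C1CC1[CH:2]=[O:9]>>CO[C@:3]12O[C@H:8]([CH:4]=[CH:1]1)[C@@H:2](C1CC1)[O:9]2`. As drawn, from left to right, this step is a hetero-Diels-Alder reaction of a diene with a heterodienophile.

The furan supplies the diene C3, C1, C4 and C8, with C3 and C8 as its two ends; the aldehyde supplies C2 and O9 as the heterodienophile. In the drawn furan, C3-C1 and C8-C4 are the double bonds and C4-C1 is the single bond between them. Two bonds form: C8-C2 joins the unsubstituted end of the diene to the carbonyl carbon, and C3-O9 joins the end bearing the methoxy group to the carbonyl oxygen. C3-C1, C8-C4 and C2-O9 each drop to a single bond, and C4-C1 rises to a double bond. The ring oxygen of the furan stays bonded to both C3 and C8. In the calculation the transition state is exo, and its reacting atoms C3, C1, C4, C8, C2 and O9 form a ring of six atoms. The product is a bridged bicycle with C3 and C8 as bridgeheads, linked by the ring oxygen, by the double bond C4-C1, and by the two-atom link C2-O9. C3 now bears three oxygen atoms and C1; C8 bears a hydrogen, the ring oxygen, C4 and C2; C2 bears a hydrogen, the cyclopropyl ring, C8 and O9.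

The geometries come from B3LYP-D3(BJ)/def2-SVP; the barriers, electronic energies in the gas phase, count from the separated molecules. -2.2 kcal/mol: by so much this step's barrier moves from M06-2X/def2-TZVP, 20.8 kcal/mol, to ωB97M-V/def2-TZVP, 18.6 kcal/mol. For that change the class's median is -0.2 kcal/mol over 638 steps computed alike; eight of ten lie between -1.2 kcal/mol and +0.8 kcal/mol; this step lies under the lower end of that span. Between M06-2X/def2-TZVP and ωB97M-V/def2-TZVP the class's median move is small, -0.2 kcal/mol: on a next step of this class computed alike it is the allowance that counts: 1.0 kcal/mol around the barrier at M06-2X/def2-TZVP with the median added, as in eight of ten or more of these steps. For this step the sum is 20.6 kcal/mol and the barrier at ωB97M-V/def2-TZVP 18.6 kcal/mol: 2.0 kcal/mol apart, outside the allowance.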